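`C/[CH:2]=[CH:7]\[CH2:8][O:6]/[CH:1]=[CH:3]/OC(F)(F)F`

Student: In this rearrangement of an allyl vinyl ether, how do I follow the bond changes along the path, and where does the top of the barrier lie?

Tutor: Begin with the bonds that have to be made and broken. C3-C2 forms, and O6-C8 breaks. These are the only two bonds that appear or vanish between the drawn structures. Write the reactant with its labels, `C/[CH:2]=[CH:7]\[CH2:8][O:6]/[CH:1]=[CH:3]/OC(F)(F)F`, and the product beside it, `C[C@H:2]([CH:7]=[CH2:8])[C@H:3](OC(F)(F)F)[CH:1]=[O:6]`. In the reactant O6 links the methylene carbon C8 to the vinyl carbon C1. C1 is doubly bonded to C3, which carries the trifluoromethoxy group. On the other side of the oxygen, C8 is joined to C7, and C7 is doubly bonded to C2, which carries a methyl group.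

Four further bonds shift as the two ends join. C1-O6 rises to a double bond, which gives the aldehyde of the product. C8-C7 rises to a double bond, which gives the terminal vinyl group. C3-C1 drops to a single bond, and C7-C2 drops to a single bond. The six labelled atoms are all that take part. At the transition state the reacting atoms form a ring of six atoms, and its shape in the calculation is a boat. In the product C2 and C3 are both stereocentres, joined by the new bond.

That leaves three questions. Do the making and the breaking go at the same pace? Where along the path is the transition state? How high is the barrier?

Two conventions are needed for what comes next. On the bonds, the bond orders are of Wiberg's kind, in the IAO basis. On the energies, what follows is electronic energy at B3LYP-D3(BJ)/def2-SVP in the gas phase wherever nothing else is named, with each barrier counted from the minimum at the reactant end of the path.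

Now walk the path from the reactant end. Look at the two ends C3 and C2, which are to be joined, and at the ether link that is to be given up: at 2% of the stretch of the path in which the bonds change the electronic energy at B3LYP-D3(BJ)/def2-SVP in the gas phase is 15.0 kcal/mol above the minimum at the reactant end of the path, with C3-C2 at 2.81 Å (bond order 0.02), O6-C8 at 1.52 Å (0.85).

Next, look for the summit of the path. In the calculation, the transition state lies at 41% of the stretch of the path in which the bonds change. The height there comes out as a 29.0 kcal/mol barrier in electronic energy above the minimum at the reactant end of the path at B3LYP-D3(BJ)/def2-SVP in the gas phase. On the same geometries, a second method gives a 35.8 kcal/mol barrier in electronic energy above the minimum at the reactant end of the path at ωB97M-V/def2-TZVP//B3LYP-D3(BJ)/def2-SVP in the gas phase.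

What do the two bonds look like at the summit itself? There, at 41% of the stretch of the path in which the bonds change the electronic energy at B3LYP-D3(BJ)/def2-SVP in the gas phase is 29.0 kcal/mol above the minimum at the reactant end of the path, with C3-C2 at 2.50 Å (bond order 0.24), O6-C8 at 2.05 Å (0.34).

Which of the two is further on its way? As for the sequence, along the path C3-C2 lags behind O6-C8. Each bond can also be given its own milestone. For the ether link, O6-C8 reaches half of its change at 32% of the stretch of the path in which the bonds change. For the new carbon-carbon bond, C3-C2 reaches half of its change at 61% of that stretch.

Is there any resting place between the two events? The computed profile settles it: the path runs in one stage.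

Last, go to the product end and look at the same two atom pairs once again, now with the aldehyde and the vinyl group in place: at 97% of the stretch of the path in which the bonds change the electronic energy at B3LYP-D3(BJ)/def2-SVP in the gas phase is 4.4 kcal/mol above the minimum at the reactant end of the path, with C3-C2 at 1.75 Å (bond order 0.86), O6-C8 at 2.53 Å (0.02).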